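`[Cl:9][C:6][Cl:7].COc1ccccc1C(C)(C)[C:3]#[CH:4]`

Which bonds change in the step drawn below, and what barrier does it have? Two chlorine atoms, Cl7 and Cl9, sit on the reacting carbon C6 in the reaction as drawn, `[Cl:9][C:6][Cl:7].COc1ccccc1C(C)(C)[C:3]#[CH:4]>>COc1ccccc1C(C)(C)[C:3]1=[CH:4][C@:6]1([Cl:9])[Cl:7]`. These two chlorines are all that C6 bears: it has two bonds, no hydrogen and no drawn charge. In the other partner, `[CH:4]#[C:3]C(C)(C)c1ccccc1OC`, C3 and C4 are the two carbons of a triple bond at the end of the chain. C4 bears one hydrogen. C3 bears a quaternary carbon, which carries two methyl groups and a benzene ring. That ring has a methoxy group on the ring carbon next to the point of attachment. No atom of the ring or of the methoxy group belongs to the bonds that change. As drawn, from left to right, this step is an addition of a singlet carbene to an alkyne (a cyclopropene forms). Two bonds form, and both end on C6: C6-C4 forms at the end of the triple bond that bears the hydrogen, and C6-C3 forms at the end that bears the quaternary carbon. C4-C3, triple in the alkyne, is drawn as a double bond in the product. Cl7 and Cl9 stay on C6, and no bond is drawn as breaking. Both partners end in one molecule, and nothing leaves. New in the product is a three-membered ring of C3, C4 and C6, with the double bond inside it: C6 now has four bonds, two to chlorine and two to ring carbons, while C4 keeps its hydrogen and C3 its quaternary carbon. Barriers from the complex of the two partners, in electronic energy, in the gas phase, on geometries optimised at B3LYP-D3(BJ)/def2-SVP. Counted from the separated molecules this step's barrier at B3LYP-D3(BJ)/def2-SVP is negative, -3.7 kcal/mol: the two first bind to a complex 6.1 kcal/mol below them, and the saddle point still lies below where they started; so the barriers here count from that complex. Keep basis-set superposition in mind: with a double-zeta basis, partners that sit close use each other's basis functions, so the complex and the saddle point both come out a few kcal/mol too low relative to the separated molecules. Between B3LYP-D3(BJ)/def2-SVP and B3LYP-D3(BJ)/def2-TZVP this step's barrier moves by +1.0 kcal/mol: from 2.4 kcal/mol to 3.4 kcal/mol. In its class, 111 steps computed alike, the same change comes to +0.6 kcal/mol in the median and to between 0.0 kcal/mol and +1.1 kcal/mol in eight of ten: this step lies inside that span. What to allow for on a next step of this class computed alike: 0.6 kcal/mol around the barrier at B3LYP-D3(BJ)/def2-SVP with the class's median added, as in eight of ten or more of these steps. For this step too the sum came within the allowance: 3.0 kcal/mol, 0.4 kcal/mol from its barrier at B3LYP-D3(BJ)/def2-TZVP; without the median added the miss is 1.0 kcal/mol; this step is one of the 111 steps counted.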